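What does it take to cut a carbon-carbon bond and hand a hydrogen across the gap in one step? The reaction is `C[C:6](N)([OH:1])[CH:8](C)CN>>C[C:6](N)=[O:1].C[CH2:8]CN`. In the reactant `C[CH:8](CN)[C:6](C)(N)[OH:1]`, C6 carries a methyl group, an amino group, the hydroxyl oxygen O1 and the neighbouring carbon C8. C8 in turn carries a methyl group and an aminomethyl group. H1 sits on O1.

Set the products beside this. In `C[C:6](N)=[O:1]` the carbon C6 keeps its methyl and amino groups and is drawn with a double bond to O1. In `C[CH2:8]CN` the carbon C8 holds the former H1. So C6-C8 breaks, O1-H1 breaks, C8-H1 forms, and C6-O1 rises to a double bond. The four atoms O1, C6, C8 and H1 close a ring of four at the saddle point.

What has to be known next is the geometry of that ring. How wide is the gap between the two carbons, and where does the hydrogen stand between its two partners? The calculation gives lengths of 1.60 Å for C8-H1 and 1.15 Å for O1-H1 and 2.38 Å for C6-C8 at the transition state.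

Lengths alone do not say how much bonding remains, and a bond order needs a definition: charges are IAO charges and bond orders are Wiberg bond orders in the IAO basis, at B3LYP-D3(BJ)/def2-SVP on the data set's geometries. Which of the two breaking bonds keeps the greater bond order? The calculation finds that the bond order of C6-C8 at the transition state, 0.23, is smaller than that of O1-H1, 0.46. Counted as shares of each bond's own change, C6-C8 has made 75% of its change in bond order at the transition state, while O1-H1 has made 47% of its change in bond order. For the new bond to carbon, C8-H1 has made 28% of its change in bond order. In comparison, at the transition state, C6-C8 is further along than C8-H1.

If the carbon-carbon bond has given up so much while H1 has a low bond order to C8, where does the charge sit? The calculation puts -0.41 e on C8 at the transition state and 0.49 e on C6.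

Does the saddle point look like one side or the other? Over the three bonds, on average the three forming and breaking bonds stand at 50% of their change in bond order, and the transition state is central.

Now the energies, and a sceptic asks what kind they are: what follows is electronic energy at B3LYP-D3/TZVP in the gas phase wherever nothing else is named, with each barrier counted from the reactant as the data set optimised it on its own. Bond orders and charges are ours, at B3LYP-D3(BJ)/def2-SVP on the geometries of the RGD1 data set; the energies are that set's own, at B3LYP-D3/TZVP; the set assigned the saddle point to this reaction with a trained classifier, and it reports no path followed from it at a DFT level. How high is the climb? The calculation gives a 68.8 kcal/mol barrier in electronic energy at B3LYP-D3/TZVP in the gas phase (above the reactant as the data set optimised it on its own). How do the two sides compare? The result is a -7.8 kcal/mol reaction energy in electronic energy at B3LYP-D3/TZVP in the gas phase (between the molecules of the two sides, each as the data set optimised it on its own). And the way back, from amide and amine? There the calculation gives a reverse barrier of 76.6 kcal/mol in electronic energy at B3LYP-D3/TZVP in the gas phase (above the separate products, each as the data set optimised it on its own).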